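`CC[C:8]#[N+:2][N-:5]C.CO[C:1](C)=[CH2:3]>>CC[C:8]1=[N:2][N:5](C)[CH2:3][C@:1]1(C)OC`

`CC[C:8]#[N+:2][N-:5]C.CC(=O)[C:1](C)=[CH2:3]>>CC[C:8]1=[N:2][N:5](C)[CH2:3][C@@:1]1(C)C(C)=O`

Taken from left to right as drawn, each of the two reactions is a 1,3-dipolar cycloaddition of a nitrile imine to an alkene.

One swap separates the two drawings: the methoxy member has a methoxy group on C1, and the acetyl member has an acetyl group there. Left-hand side, both members: two separate molecules. One is the same nitrile imine in each, the chain C8, N2, N5 with an ethyl group on C8, a methyl group on N5, a formal plus on N2 and a formal minus on N5. The other is the alkene, with C1 double-bonded to the methylene end C3 and carrying a methyl group plus the swapped group. Right-hand side: one molecule, a five-membered ring of C1, C3, N5, N2 and C8, with no formal charges. New in it are C8-C1 and N5-C3, the two bonds that form in each member. C1-C3 drops to a single bond. C8-N2 is drawn triple on the left-hand side and double on the right-hand side. No connection between atoms is gone in either drawing. The swapped group stays on C1 on both sides, directly on an atom whose bonds change. In the methoxy member its oxygen is the atom bonded to C1; in the acetyl member its carbonyl carbon is, with the carbonyl oxygen one atom further off.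

A difference of 1.0 kcal/mol or less is too close to call; above that, the lower reaction energy is the more negative or less positive one; the same structures, those optimised at B3LYP-D3(BJ)/def2-SVP, are used at both levels; the four reaction energies are electronic energies, computed for the gas phase; one definition serves both members: right-hand side less left-hand side, taken between the separate, relaxed molecules of the two sides.

The methoxy member's reaction energy at M06-2X/def2-TZVP amounts to -61.2 kcal/mol, the acetyl member's to -64.4 kcal/mol: a difference of 3.2 kcal/mol, and the acetyl member lies lower.

At ωB97M-V/def2-TZVP the methoxy member shows a reaction energy of -65.3 kcal/mol, the acetyl member one of -68.5 kcal/mol; the acetyl member's reaction energy is the lower of the two, by 3.2 kcal/mol.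

The difference, the acetyl member's reaction energy less the methoxy member's, is what a formal exchange would cost or give: the acetyl member's reaction forwards together with the methoxy member's backwards.

Putting ωB97M-V/def2-TZVP in place of M06-2X/def2-TZVP shifts the methoxy member's reaction energy by -4.1 kcal/mol and the acetyl member's by -4.1 kcal/mol: the difference stays at -3.2 kcal/mol, the same to the tenth.

For 178 counted pairs from 213 reactions of the class, one reaction energy shifts by 3.4 kcal/mol and a pair's difference by 0.2 kcal/mol (median sizes); in eight pairs out of ten the difference changes by 0.5 kcal/mol at most; for the 120 pairs that can be ranked at M06-2X/def2-TZVP, the ranking at ωB97M-V/def2-TZVP is the same in 114, reversed in none and too close to call in 6; this pair was itself counted for the class.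

For one more pair from the class, take the difference at ωB97M-V/def2-TZVP to be its value at M06-2X/def2-TZVP: within 0.5 kcal/mol of that value eight times out of ten; the ranking is kept in 114 of 120 ranked pairs; one reaction energy alone shifts by 3.4 kcal/mol in the median, at least double the 0.2 kcal/mol of a difference; the accuracy of either level is not what these counts test.

The rule holds exactly here: the difference is the same to the tenth at both settings; at M06-2X/def2-TZVP as at ωB97M-V/def2-TZVP, the lower reaction energy belongs to the acetyl member.

How often such an estimate holds was counted on some computed cases of the class; for further cases it may hold less often.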